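`C[CH:7](C)[C:8](O)(O)[C:3](=O)O`

C3-H7 is the one bond that forms in this step. C7-H7 and C8-C3 break, and C8-C7 rises to a double bond. H7 travels from C7 to C3, while C3 parts from C8. The hydroxy member runs as `C[CH:7](C)[C:8](O)(O)[C:3](=O)O>>C[C:7](C)=[C:8](O)O.O=[CH:3]O`, and the hydrogen member as `C[CH:7](C)[C:8](O)(O)[CH:3]=O>>C[C:7](C)=[C:8](O)O.O=[CH2:3]`.

These two reactions differ in one group, the group on C3. In the hydroxy member C3 carries a hydroxy group beside its doubly bonded oxygen, and in the hydrogen member a hydrogen stands in that place. C3 is itself an atom that gains one bond and loses another in the step: the change sits on a reacting atom, and the atom that receives H7 is the atom that carries the group. The fragment that leaves is `O=CO` in one member and `C=O` in the other, and the remaining fragment, `CC(C)=C(O)O`, is common to both.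

What does this one swap do to the barrier? Barriers are counted from the minimum at the reactant end of the path; unless something else is named they are given in electronic energy, in the gas phase, at ωB97M-V/def2-TZVP//B3LYP-D3(BJ)/def2-SVP. In the calculation, from the hydrogen member to the hydroxy member the barrier in electronic energy above the minimum at the reactant end of the path at ωB97M-V/def2-TZVP//B3LYP-D3(BJ)/def2-SVP in the gas phase goes up by 21.2 kcal/mol, from 64.6 kcal/mol to 85.8 kcal/mol.

Where does each transition state stand on its path? In each member the reacting atoms C3, H7, C7 and C8 form a ring of four atoms. Bond orders are Wiberg bond orders in the IAO basis, at B3LYP-D3(BJ)/def2-SVP. On the position of these saddle points, the transition state is central in both members.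

The group stands on C3. The next bond to ask about is C3-H7, and beside it C7-H7, the bond that H7 leaves. How long are these two at each saddle point? C3-H7 at the transition state of the hydrogen member, 1.23 Å, is shorter than C7-H7, 1.68 Å. C3-H7 at the transition state of the hydroxy member, 1.22 Å, is shorter than C7-H7, 1.68 Å. For the hydroxy member, how far has each of the two come? C7-H7 and C3-H7 are about equally far along at the transition state of the hydroxy member.

That leaves C8-C3, the other bond on C3 that changes. Where does it stand against the two bonds to H7? At the transition state of the hydrogen member, C3-H7 is further along than C8-C3, and at the transition state of the hydrogen member, C8-C3 is less advanced than C7-H7. C3-H7 is further along than C8-C3 at the transition state of the hydroxy member, and at the transition state of the hydroxy member, C8-C3 is less advanced than C7-H7.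

Set side by side, how do the three bonds of the two members compare? The two members are about the same in the C3-H7 distance, the C7-H7 distance, the C8-C3 distance, the share of its change in bond order that C3-H7 has made, the share of its change in bond order that C7-H7 has made and the share of its change in bond order that C8-C3 has made, all at the transition state.

Where does the step end? For the two computed paths, the reaction energy in electronic energy between the minima at the two ends of the path at ωB97M-V/def2-TZVP//B3LYP-D3(BJ)/def2-SVP in the gas phase for the hydroxy member, 15.2 kcal/mol, is lower than that for the hydrogen member, 26.0 kcal/mol.

One pair of barriers remains to be set beside the first. The hydrogen member has a barrier of 60.8 kcal/mol in electronic energy above the minimum at the reactant end of the path at B3LYP-D3(BJ)/def2-SVP in the gas phase for the hydrogen member. The hydroxy member has a barrier of 82.5 kcal/mol in electronic energy above the minimum at the reactant end of the path at B3LYP-D3(BJ)/def2-SVP in the gas phase for the hydroxy member.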